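In `Clc1ccc([CH:9]=[N+:2]=[N-:4])cc1.c1coc([C:1]#[CH:8])n1>>Clc1ccc([C@@H:9]2[N:2]=[N:4][C:1](c3ncco3)=[CH:8]2)cc1`, C9 of the diazo compound carries one hydrogen and a para-chlorophenyl ring and is doubly bonded to N2, the central nitrogen, with N4 at the terminus. Formal charges stand on N2, positive, and on N4, negative. On the alkyne, C1 bears an oxazole ring, joined through the ring carbon between oxygen and nitrogen, while C8 is the terminal carbon and carries one hydrogen. As drawn, from left to right, this step is a 1,3-dipolar cycloaddition of a diazo compound to an alkyne.

Two bonds must form to reach the product: C9-C8 and N4-C1. C9-N2 drops to a single bond. C8-C1, a triple bond in the alkyne, is drawn as a double bond in the product. At the saddle point the reacting atoms form a ring of five atoms. That saddle point and the minima on both sides were optimised at B3LYP-D3(BJ)/def2-SVP, and each other level named below is a single point on those geometries. How high is the barrier at the geometry's own level, and how far does the number differ at each of the others? What follows is electronic energy at B3LYP-D3(BJ)/def2-SVP in the gas phase, with each barrier counted from the separated molecules, wherever nothing else is named.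

The first comparison concerns the dispersion term. At B3LYP-D3(BJ)/def2-SVP, in electronic energy, the D3(BJ) dispersion term lowers the barrier, counted from the separated molecules, by 6.3 kcal/mol. Next comes a new basis set with the functional kept: from B3LYP-D3(BJ)/def2-SVP to B3LYP-D3(BJ)/6-31G(d)//B3LYP-D3(BJ)/def2-SVP the barrier, counted from the separated molecules, falls by 1.7 kcal/mol; both barriers are in electronic energy in the gas phase. The last level has another functional and another basis set: from B3LYP-D3(BJ)/def2-SVP to M06-2X/6-311+G(d,p)//B3LYP-D3(BJ)/def2-SVP the barrier, counted from the separated molecules, rises by 2.9 kcal/mol; both barriers are in electronic energy in the gas phase. As for the barriers themselves, with the saddle point and the minima on both sides kept as optimised at B3LYP-D3(BJ)/def2-SVP, the barrier in electronic energy above the separated molecules in the gas phase comes to 11.2 kcal/mol at B3LYP-D3(BJ)/def2-SVP, 17.5 kcal/mol at B3LYP/def2-SVP, 9.5 kcal/mol at B3LYP-D3(BJ)/6-31G(d) and 14.1 kcal/mol at M06-2X/6-311+G(d,p).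

The reaction energy of the step is a question of its own, asked at the same four levels. At the geometry's own level the step comes out with a -50.9 kcal/mol reaction energy in electronic energy between the separate, relaxed molecules of the two sides at B3LYP-D3(BJ)/def2-SVP in the gas phase. Next in the order of levels stands a -44.7 kcal/mol reaction energy in electronic energy between the separate, relaxed molecules of the two sides at B3LYP/def2-SVP//B3LYP-D3(BJ)/def2-SVP in the gas phase, and then a -55.1 kcal/mol reaction energy in electronic energy between the separate, relaxed molecules of the two sides at B3LYP-D3(BJ)/6-31G(d)//B3LYP-D3(BJ)/def2-SVP in the gas phase. The sequence closes with a -52.6 kcal/mol reaction energy in electronic energy between the separate, relaxed molecules of the two sides at M06-2X/6-311+G(d,p)//B3LYP-D3(BJ)/def2-SVP in the gas phase.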